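The pentafluorophenyl member: `C[C:7](C)=[O+:4][O-:5].Fc1c(F)c(F)c(C[OH:1])c(F)c1F>>C[C:7](C)([O:4][OH:5])[O:1]Cc1c(F)c(F)c(F)c(F)c1F`

The dimethoxymethyl member: `C[C:7](C)=[O+:4][O-:5].COC(C[OH:1])OC>>COC(C[O:1][C:7](C)(C)[O:4][OH:5])OC`

The pair shown is made of two reactions of a single class: each time, from left to right as drawn, an addition of the O-H bond of a single water or alcohol molecule across a carbonyl oxide, computed in the gas phase.

One group separates the two structures: on the alcohol, the methylene carbon bonded to O1 carries a pentafluorophenyl ring in the pentafluorophenyl member and a dimethoxymethyl group in the dimethoxymethyl member. The ring has six carbons and five fluorine atoms; the dimethoxymethyl group is one carbon bearing two methoxy groups.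

The left-hand side of each reaction holds two separate molecules. One is the same carbonyl oxide in both members: C7 carries two methyl groups and a double bond to O4, O4 bears a positive formal charge and is bonded to O5, and O5 bears a negative formal charge. The other is the alcohol, with H1 on O1.

The right-hand side of each reaction is a single neutral molecule, a hydroperoxide. Two bonds stand there that the left-hand side lacks: C7-O1 forms, tying the alcohol oxygen to the carbon of the carbonyl oxide, and O5-H1 forms on the end oxygen. O1-H1 breaks. C7-O4 drops to a single bond, and the formal charges on O4 and O5 are gone.

The changed group sits on none of these atoms and next to none of them. On both sides it stands further off, with the methylene carbon between it and O1.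

The structures of reactants and products were optimised once, at B3LYP-D3(BJ)/def2-SVP, and both levels use them; one definition serves both members: right-hand side less left-hand side, taken between the separate, relaxed molecules of the two sides; only the level changes; the reaction energies stay electronic and in the gas phase; a difference of 1.0 kcal/mol or less is too close to call; above that, the lower reaction energy is the more negative or less positive one.

Taken at B3LYP-D3(BJ)/def2-SVP, the reaction energy is -45.0 kcal/mol in the pentafluorophenyl member's case and -46.1 kcal/mol in the dimethoxymethyl member's; the difference comes to 1.1 kcal/mol, and the lower value belongs to the dimethoxymethyl member.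

At B3LYP-D3(BJ)/def2-TZVP, -35.4 kcal/mol is computed as the reaction energy of the pentafluorophenyl member, -37.7 kcal/mol as that of the dimethoxymethyl member: the dimethoxymethyl member is lower in reaction energy by 2.3 kcal/mol.

The difference, the dimethoxymethyl member's reaction energy less the pentafluorophenyl member's, is what a formal exchange would cost or give: the dimethoxymethyl member's reaction forwards together with the pentafluorophenyl member's backwards.

As the level changes, the pentafluorophenyl member's reaction energy shifts by +9.6 kcal/mol, the dimethoxymethyl member's by +8.4 kcal/mol; the difference reads -1.1 kcal/mol at B3LYP-D3(BJ)/def2-SVP and -2.3 kcal/mol at B3LYP-D3(BJ)/def2-TZVP and so changes by 1.2 kcal/mol.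

From 119 reactions of this class 156 pairs were formed and counted: by size, reaction energies shift by 8.8 kcal/mol in the median and differences change by 0.9 kcal/mol; eight in ten differences change by no more than 1.6 kcal/mol; 99 pairs can be ranked at B3LYP-D3(BJ)/def2-SVP, and at B3LYP-D3(BJ)/def2-TZVP the ranking is unchanged in 88, reversed in none and lost, as too close, in 11; this pair was itself counted for the class.

For a pair of the class that was not counted, the difference at B3LYP-D3(BJ)/def2-TZVP can be put equal to the one at B3LYP-D3(BJ)/def2-SVP, a rule that is off by 1.6 kcal/mol or less eight times out of ten; in 88 of the 99 ranked pairs the lower member stays the same; for a single reaction energy the median shift is 8.8 kcal/mol: at least twice a difference's 0.9 kcal/mol; whether either level is right in itself, these counts do not say.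

The rule, applied to this pair, misses by 1.2 kcal/mol, within the 1.6 kcal/mol allowed; the dimethoxymethyl member stays the lower member, at B3LYP-D3(BJ)/def2-SVP and at B3LYP-D3(BJ)/def2-TZVP.

How often such an estimate holds was counted on some computed cases of the class; for further cases it may hold less often.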